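`CC(C)C[C:4]#[N+:8][N-:9][CH:5]=[CH2:2]`

The bonds to be made and unmade run between C4, C2, C5, N9 and N8 in `CC(C)C[C:4]#[N+:8][N-:9][CH:5]=[CH2:2]>>CC(C)C[C:4]1=[N:8][N:9]=[CH:5][CH2:2]1`. The step drawn here, read from left to right, is a 1,5-electrocyclisation of an N-vinyl nitrile imine.

What is the molecule on the left? It is an open chain with no ring and with two formal charges. An isobutyl group, joined through its methylene carbon, sits on C4. C4 carries a triple bond to N8. N8 bears the formal positive charge and is joined by a single bond to N9, which bears the formal negative charge. N9 carries the vinyl group: C5 is bonded to N9 and double-bonded to C2, the methylene end.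

What sits on the atoms of the chain beyond that? C4 has the isobutyl group and no hydrogen. N8 and N9 have neither hydrogen nor any other substituent. C5 has one hydrogen, and C2 has two.

Which atoms become bonded that are apart in the reactant? They are C4 and C2, the two ends of the chain C4, N8, N9, C5, C2. C4-C2 forms as the new bond.

What happens to the bonds already drawn? C5-C2 drops to a single bond. N9-C5 rises to a double bond. C4-N8 goes from triple to double as drawn. N8-N9 is drawn as a single bond on both sides.

What is new in the product? It is a neutral five-membered ring of three carbons and two nitrogens, with both formal charges gone. C2 is now a ring methylene between C4 and C5.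

Counted from the reactant at its lowest located minimum: electronic energies, gas phase, geometries from B3LYP-D3(BJ)/def2-SVP throughout. Between M06-2X/def2-TZVP and ωB97M-V/def2-TZVP this step's barrier moves by -3.7 kcal/mol: from 18.5 kcal/mol to 14.8 kcal/mol. Its class, 100 steps computed alike, has a median of -4.1 kcal/mol for that change, with eight of ten from -5.1 kcal/mol to -3.7 kcal/mol: this step lies at the upper edge of that span. What to allow for on a next step of this class computed alike: 1.0 kcal/mol around the barrier at M06-2X/def2-TZVP with the class's median added, as in eight of ten or more of these steps. For this step too the sum came within the allowance: 14.4 kcal/mol, 0.4 kcal/mol from its barrier at ωB97M-V/def2-TZVP; without the median added the miss is 3.7 kcal/mol; this step is one of the 100 steps counted.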